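Question: for the reaction `C[C:7](C)=[S+:6][O-:8].CO/[CH:4]=[CH:1]/C=O>>CO[C@@H:4]1[C:7](C)(C)[S:6][O:8][C@H:1]1C=O`, which bonds change, where on the path does the transition state lie, and do the two new bonds change together or one after the other?

The step drawn here, read from left to right, is a 1,3-dipolar cycloaddition of a sulfine (a thiocarbonyl oxide) to an alkene.

At the reactant end of the path stand two molecules. The sulfine `C[C:7](C)=[S+:6][O-:8]` has C7 carrying two methyl groups and double-bonded to S6. S6 bears a formal positive charge and is bonded to O8, which bears a formal negative charge. The chain C7, S6, O8 thus offers carbon at one end and oxygen at the other. The alkene `CO/[CH:4]=[CH:1]/C=O` has a methoxy group on C4 and an aldehyde group on C1, with the double bond between these two carbons.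

The drawn product tells which bonds have to change. C7-C4 forms and O8-C1 forms. C7-S6 drops to a single bond, and so does C4-C1. The formal charges on S6 and O8 are gone in the product, which has a ring of five atoms: C4, C7, S6, O8 and C1. C4 and C1 are both stereocentres there. The transition state on this path is the exo one, with the aldehyde's carbonyl group s-cis to the reacting C4-C1 double bond.

Two things are open. Where does the transition state lie? And do C7-C4 and O8-C1 change together, or one after the other?

What follows is electronic energy at B3LYP-D3(BJ)/def2-SVP in the gas phase wherever nothing else is named, with each barrier counted from the complex of the two partners. By bond order is meant the Wiberg bond order in the IAO basis.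

The place to look at is the energy maximum of the path, and there the two new contacts, C7-C4 and O8-C1. The transition state comes at 49% of the stretch of the path in which the bonds change. At this saddle point, at 49% of the stretch of the path in which the bonds change the electronic energy at B3LYP-D3(BJ)/def2-SVP in the gas phase is 26.0 kcal/mol above the complex of the two partners, with C7-C4 at 2.02 Å (bond order 0.51), O8-C1 at 2.19 Å (0.32). Judged by how far the bond changes have come, the transition state is central.

This saddle point carries a barrier of 26.0 kcal/mol in electronic energy above the complex of the two partners at B3LYP-D3(BJ)/def2-SVP in the gas phase. Right beside it stands a barrier of 35.4 kcal/mol in electronic energy above the complex of the two partners at ωB97M-V/def2-TZVP//B3LYP-D3(BJ)/def2-SVP in the gas phase.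

Which of the two new bonds has come further at the saddle point? C7-C4 is further along than O8-C1 at the transition state.

How do the two compare over the whole stretch? C7-C4 reaches half of its change at 46% of the stretch of the path in which the bonds change, and O8-C1 reaches half of its change at 62% of that stretch. Along the path O8-C1 lags behind C7-C4.

How many stages does the path have? The path runs in one stage.

Next to look at are the same two contacts on the far side of the saddle point, with the ring of the drawn product in mind. On that side, at 99% of the stretch of the path in which the bonds change the electronic energy at B3LYP-D3(BJ)/def2-SVP in the gas phase is 3.9 kcal/mol below the complex of the two partners, with C7-C4 at 1.59 Å (bond order 0.93), O8-C1 at 1.60 Å (0.87). The point at 99% of that stretch is not the path's end: its energy stands 10.4 kcal/mol above the minimum at the product end of the path. The calculation assigns the step a -14.3 kcal/mol reaction energy in electronic energy between the minima at the two ends of the path at B3LYP-D3(BJ)/def2-SVP in the gas phase. Oxidised sulfur needs a larger basis than def2-SVP. This step's reaction energy is better taken from ωB97M-V/def2-TZVP, which on the same geometries gives -11.5 kcal/mol.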